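Bonds to account for in `COC(=O)[C:2]#[N+:6][S-:9].CCO[C:1]1=[CH:7]CCC1>>CCO[C@:1]12CCC[C@H:7]1[C:2](C(=O)OC)=[N:6][S:9]2`: C2-C7 forms, S9-C1 forms, C2-N6 drops to a double bond and C7-C1 drops to a single bond. Nothing breaks outright: every pair of atoms joined in the starting structures is still joined in the product.

Take the chain partner, `COC(=O)[C:2]#[N+:6][S-:9]`, atom by atom. It is a three-atom chain, C2, N6, S9, with a triple link from C2 to N6, a formal positive charge on N6 and a formal negative charge on the terminal S9. C2 carries the methyl ester group, so the chain has two open ends: C2 and S9.

The other partner is `CCO[C:1]1=[CH:7]CCC1`, a five-membered carbon ring with one double bond. That double bond joins C1, which bears the ethoxy group, to C7, which bears one hydrogen.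

Now pair the ends. The drawing settles which goes with which: C2 lands on C7, the hydrogen-bearing carbon, and S9 lands on C1, the ethoxy-bearing carbon. C2-C7 and S9-C1 both form in the same step.

Check each atom. C1 starts with three neighbours, the ethoxy oxygen, C7 and a ring methylene, and takes S9 as its fourth. C7 keeps its hydrogen and its ring methylene and takes C2 as a new neighbour. C2 keeps the ester group and stays joined to N6, now through a double bond, and N6 stays joined to S9 through a single bond. The product as drawn carries no formal charges on N6 or S9.

The result is `CCO[C@:1]12CCC[C@H:7]1[C:2](C(=O)OC)=[N:6][S:9]2`. It holds a new five-membered ring of one sulfur, one nitrogen and three carbons, fused to the old carbon ring through a shared carbon-carbon bond. That shared bond is C7-C1, and both of its carbons are stereocentres as drawn.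

No structure was relaxed in a solvent: each number there rests on single points at the gas-phase geometries and is set against the gas phase; energies are electronic, at B3LYP-D3(BJ)/def2-SVP, the barrier counted from the complex of the two partners; 0.5 kcal/mol or less counts as about the same. For this step the calculation finds a barrier of 10.1 kcal/mol in the gas phase. For acetonitrile, the conductor-like model lowers the barrier by 1.4 kcal/mol; SMD lowers it by 1.0 kcal/mol. For toluene, the conductor-like model lowers the barrier by 0.7 kcal/mol; SMD lowers it by 0.2 kcal/mol: the second counts as about the same as in the gas phase. Of the two solvents in the conductor-like model, acetonitrile gives the lower barrier, by 0.7 kcal/mol. The ester group on C2 and the ethoxy group on C1 stay intact from the partners to the product as drawn. By charge is meant the IAO charge. The labelled atoms are C2, N6 and S9 of the chain and C1 and C7 of the ring double bond; at them C2-C7 and S9-C1 form, C2-N6 drops to a double bond and C7-C1 drops to a single bond. At the transition state the labelled atoms bear about as much charge, signs aside, as at the reactant end of the path. In every 100 steps computed alike whose labelled atoms bear about as much charge, signs aside, at the transition state, acetonitrile in the conductor-like model lowers the barrier in 46, raises it in 18 and leaves it about the same in 36: this step belongs to the 46 with the lower barrier; in SMD acetonitrile lowers this step's barrier.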